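In `C1C[C:4](=[O+:5][O-:3])C1.Cc1cccc([SH:7])c1>>Cc1cccc([S:7][C:4]2([O:5][OH:3])CCC2)c1`, the bonds to be made are C4-S7 and O3-H7, and the bond to be broken is S7-H7. As drawn, from left to right, this step is an addition of the S-H bond of a single thiol molecule across a carbonyl oxide, computed in the gas phase. The carbonyl oxide `[O-:3][O+:5]=[C:4]1CCC1` is built on a four-membered carbon ring. One member of that ring, C4, carries no hydrogen and is double-bonded to O5, the inner oxygen, which bears a formal positive charge; the terminal oxygen, O3, bears a formal negative charge. The thiol `Cc1cccc([SH:7])c1` is a benzene ring with a methyl group and, meta to it, the sulfur atom S7, which holds H7 and has no other substituent beyond its ring carbon. The product side has one molecule, `Cc1cccc([S:7][C:4]2([O:5][OH:3])CCC2)c1`, which carries no formal charge on any atom. Its C4 is a quaternary ring carbon, and C4-O5 drops to a single bond. The chain of C4, O5 and O3 takes S7 at its carbon end and H7 at its oxygen end. O5, O3 and H7 make up a hydroperoxy group, and S7 is now a sulfide sulfur between the aromatic ring and C4. The methyl-bearing aromatic ring and the four-membered ring are thus joined through S7 in a single molecule.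
In this class two molecules become one; for both reaction energies the reactant side's energy is taken off the product side's: a difference between the separate, relaxed molecules of the two sides; energies, geometries and harmonic frequencies alike come from B3LYP-D3(BJ)/def2-SVP, gas phase; 298.15 K, every species an ideal gas at 1 atm; the entropy term means minus the temperature times the entropy of the product side less that of the reactant side, so lost entropy shows as a plus. For this step the calculation gives a reaction energy of -49.8 kcal/mol in electronic energy and of -32.3 kcal/mol in free energy: its correction is +17.5 kcal/mol. One molecule is left where two moved and turned freely, their lost motion now vibration: the entropy term alone comes to +13.4 kcal/mol; zero-point energy and thermal enthalpy make up the other +4.1 kcal/mol of the correction. Whatever the class, over 30,148 computed steps in which two molecules become one, the largest with 28 non-hydrogen atoms, the correction has a median of +18.1 kcal/mol, and four in five lie between +16.0 kcal/mol and +19.8 kcal/mol; where no class is known, the rule by the count of molecules serves: add 18.1 kcal/mol to the electronic reaction energy and keep a margin of 2.1 kcal/mol. The margin is too narrow for some kinds of joining, though, whose correction is only about 15 kcal/mol. For the 92 steps counted in this class alone the correction has a median of +17.8 kcal/mol and spans +17.0 kcal/mol to +19.1 kcal/mol in four cases of five; the step told here stands inside that range. The class's rule gives a further step's reaction energy in free energy as its electronic reaction energy plus 17.8 kcal/mol, and its margin is 1.3 kcal/mol, the greatest distance from the median inside that range; at least four in five of the counted steps lie within it; neither margin says how accurate a reaction energy is at this level: each measures the spread of the correction. On this step, by the count of molecules alone, -49.8 kcal/mol plus 18.1 kcal/mol gives -31.7 kcal/mol, which lies 0.6 kcal/mol from the computed -32.3 kcal/mol: inside the count's margin of 2.1 kcal/mol. By the class's median, -49.8 kcal/mol plus 17.8 kcal/mol, the estimate for this step is -32.0 kcal/mol: a gap of 0.3 kcal/mol to the computed -32.3 kcal/mol, inside the class's margin of 1.3 kcal/mol; on this step the class's rule is the closer of the two.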